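The question is what barrier each of the two orientations in the addition of `[O-][S+]=C(C1CC1)C1CC1` to `C#CC(F)(F)F` has, and what can be said of the two transition states.

In `C1CC1[C:2](C1CC1)=[S+:9][O-:8]`, C2 bears two cyclopropyl groups and a double bond to S9, and S9 bears O8, with a formal positive charge on S9 and a formal negative charge on O8. In `FC(F)(F)[C:7]#[CH:6]`, C7 bears the trifluoromethyl group, C6 bears a hydrogen, and a triple bond joins C6 and C7. C2 and O8 are the two ends that reach the alkyne, and S9 stands between them.

That leaves two orientations. On the path named substituted carbon at oxygen, the alkyne carbon with the trifluoromethyl group ends up on O8: C2-C6 and O8-C7 form, giving `FC(F)(F)[C:7]1=[CH:6][C:2](C2CC2)(C2CC2)[S:9][O:8]1`. On the path named substituted carbon at carbon, that alkyne carbon ends up on C2: C2-C7 and O8-C6 form, giving `FC(F)(F)[C:7]1=[CH:6][O:8][S:9][C:2]1(C1CC1)C1CC1`. On both paths C2-S9 drops to a single bond, C6-C7 drops to a double bond, and the reacting atoms form a ring of five atoms at the transition state.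

The forecaster reasoned that the trifluoromethyl group would make the alkyne the electron-poor partner. It reasoned that attack at C6 would put the developing negative charge on C7 beside that group, and it judged that attack at C7 would leave that charge on the bare terminus. The forecaster thought that C2 would be the more carbanion-like end of the dipole, and it expected that C2 would bond to C6. The forecaster argued that joining C2 to C7 would press the cyclopropyl groups against the trifluoromethyl group. It reasoned that joining C2 to C6 would avoid this, and it thought that the small O8 would tolerate the neighbourhood of the trifluoromethyl group. The forecaster expected that the substituted carbon at oxygen path would have the lower barrier, and it expected that a clear gap would separate the two paths.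

Unless something else is named, an energy here is an electronic energy at ωB97M-V/def2-TZVP on geometries from B3LYP-D3(BJ)/def2-SVP in the gas phase, and a barrier is counted from the separated molecules. The blind forecast that the substituted carbon at oxygen path would have the lower barrier does not hold: the barrier in electronic energy above the separated molecules at ωB97M-V/def2-TZVP//B3LYP-D3(BJ)/def2-SVP in the gas phase on the substituted carbon at oxygen path, 21.1 kcal/mol, is higher than that on the substituted carbon at carbon path, 18.7 kcal/mol. On the size of the separation, the blind forecast of 3.0 kcal/mol for the gap by which the substituted carbon at oxygen path would lie below the other, both barriers taken in electronic energy above the separated molecules at ωB97M-V/def2-TZVP//B3LYP-D3(BJ)/def2-SVP in the gas phase, came out 5.4 kcal/mol too large. In the calculation, the substituted carbon at carbon path is favoured over the substituted carbon at oxygen path, of the paths computed, and the barrier in electronic energy above the separated molecules at ωB97M-V/def2-TZVP//B3LYP-D3(BJ)/def2-SVP in the gas phase of the substituted carbon at carbon path lies 2.4 kcal/mol below that of the substituted carbon at oxygen path.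

The bonds and charges of the two saddle points come next: the bond orders are of Wiberg's kind, in the IAO basis and the charges are IAO charges, at B3LYP-D3(BJ)/def2-SVP. How far have the new bonds come at each saddle point? The transition state is early in both paths. C2-C6 has made 31% of its change in bond order at the transition state of the substituted carbon at oxygen path, and O8-C7 has made 30% of its change in bond order. Turning to the other pair of new bonds, C2-C7 has made 22% of its change in bond order at the transition state of the substituted carbon at carbon path, and O8-C6 has made 36% of its change in bond order.

The two alkyne carbons carry -0.23 e on C6 at the transition state of the substituted carbon at oxygen path and -0.02 e on C7. The same pair of atoms carries -0.23 e on C7 at the transition state of the substituted carbon at carbon path and -0.05 e on C6. On the other reactant, the two paths are about the same in the charge on C2 and the charge on O8, all at the transition state.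

The two ring products come next: the reaction energy in electronic energy between the separate, relaxed molecules of the two sides at ωB97M-V/def2-TZVP//B3LYP-D3(BJ)/def2-SVP in the gas phase on the substituted carbon at carbon path, -55.8 kcal/mol, is lower than that on the substituted carbon at oxygen path, -52.3 kcal/mol. One comparison of the barriers remains: the barrier in electronic energy above the separated molecules at B3LYP-D3(BJ)/def2-SVP in the gas phase on the substituted carbon at carbon path, 8.0 kcal/mol, is lower than that on the substituted carbon at oxygen path, 12.2 kcal/mol.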